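What has to be known before anyone can judge this step, `[Br:7][CH2:5]CCC[N:1]1[C@H]([C@H]([C@@H]([C@H]1C(O)=O)[C@@H]1O[C@@H]2OC(O[C@@H]2[C@H]1OCc1ccccc1)(C)C)C(OCC)=O)c1cccc(c1)Cl>>[C@@H]1([C@H]([C@H]([C@@H]2O[C@@H]3OC(C)(O[C@@H]3[C@H]2OCc2ccccc2)C)[C@H]([N+:1]12[CH2:5]CCC2)C(O)=O)C(OCC)=O)c1cccc(c1)Cl.[Br-:7]`? On seeing the structures the forecaster thought that the tertiary ring nitrogen N1 would attack C5 from the rear and expel bromide. What would that cost? The forecaster argued that charges would separate in the gas phase with nothing to ease them. It expected the transition state to pay for that separation and to lie late. The carbon-bromine bond should then be stretched, and the new nitrogen-carbon bond should be substantially formed.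

What would ease the closure? The forecaster judged the closing of a five-membered ring to be favourable, although the tether should bend the alignment of the three atoms somewhat. It thought that a primary carbon at C5 and bromide as a good leaving group would help. What would hinder it? The forecaster reasoned that the carboxylic acid carbon and the chlorophenyl carbon beside N1 would hamper the attack. It expected the acid and the nearby ester to weaken the lone pair of N1. Is there any relief? The forecaster expected the main relief from the free carboxylic acid next to N1. Its acidic hydrogen could reach the departing bromide, and the ester and ether oxygens could offer some electrostatic stabilisation. This should cut the barrier appreciably, though the reach of the acid might be imperfect. The forecaster guessed a figure for the barrier and a length for each of the two changing bonds at the saddle point.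

Now to what can be checked. The step is a displacement of bromide by an amine of the same chain, which closes a ring. How high is the barrier, and what does any figure for it rest on? Both energies and geometries were taken from OrbMol v2, a neural network potential. Note that counting starts at the starting minimum, in gas-phase electronic energy. The calculation finds a 32.5 kcal/mol barrier. The blind guess of 25.0 kcal/mol for the barrier lies 7.5 kcal/mol under the calculated value. What of the reaction energy? The step carries a reaction energy of 9.2 kcal/mol between the two end minima, with the products still together as an ion pair. The path started from a single initial conformer.

How far have the two bonds changed at the saddle point? Wiberg bond orders stem from GFN2-xTB. The transition state carries a bond order of 0.38 for N1-C5 at the saddle and a bond order of 0.50 for C5-Br7. Which lengths go with these bond orders? On the breaking side, the reactant has C5-Br7 measuring 1.95 Å in the path's first minimum. The optimised saddle point has C5-Br7 of length 2.57 Å at the transition state. The forecast of 2.55 Å for C5-Br7 is 0.02 Å shorter than the calculated value. On the forming side, the product has N1-C5 measuring 1.52 Å at the path's end. The saddle point has an N1-C5 separation of 1.95 Å at the saddle point. The guess of 2.05 Å for N1-C5 is 0.10 Å longer than the calculated value. The potential imitates ωB97M-V/def2-TZVPD. The reaction energy is uphill only because nothing solvates the ions in the gas phase: in a polar solvent such a ring closure runs downhill, to the ammonium salt.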